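`Fc1ccccc1[C:9]#[N+:3][S-:2].C[Se][CH:6]=[CH2:7]>>C[Se][C@H:6]1[C:9](c2ccccc2F)=[N:3][S:2][CH2:7]1`

`COC(=O)C[C:9]#[N+:3][S-:2].C[Se][CH:6]=[CH2:7]>>COC(=O)C[C:9]1=[N:3][S:2][CH2:7][C@H:6]1[Se]C`

Each of the two reactions drawn here, read from left to right, is a 1,3-dipolar cycloaddition of a nitrile sulfide to an alkene.

One thing differs between the two drawings: the group on C9, the nitrile carbon. In the 2-fluorophenyl member that group is a benzene ring bonded to C9 through one ring carbon, with fluorine on the neighbouring ring carbon. In the (methoxycarbonyl)methyl member it is a methylene carbon bonded to C9 and carrying a methyl ester. Everything else is shared. Each nitrile sulfide is the three-atom chain C9, N3, S2, drawn with a triple bond from C9 to N3, a positive charge on N3 and a negative charge on S2. The alkene in both is methyl vinyl selenide: C6 bears the selenium, which also carries a methyl group, and C7 is the terminal methylene end. Two bonds form in both reactions: C9-C6 and S2-C7. No bond breaks. C6-C7 drops to a single bond, and C9-N3 is drawn double in the product. The varied group sits directly on C9, an atom that gains a bond. Each product is a neutral five-membered ring of C9, N3, S2, C7 and C6, with the varied group on C9 and the methylseleno group on C6, a stereocentre.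

A barrier means, for both members, the height above the separated molecules; all barriers here are electronic energies in the gas phase; the energies at both levels rest on the geometries optimised at B3LYP-D3(BJ)/def2-SVP; at 1.0 kcal/mol or less a gap counts as too close to call.

At B3LYP/def2-SVP one finds a barrier of 17.0 kcal/mol for the 2-fluorophenyl member and of 13.2 kcal/mol for the (methoxycarbonyl)methyl member; the gap is 3.8 kcal/mol, and the lower barrier is the (methoxycarbonyl)methyl member's.

The 2-fluorophenyl member's barrier stands at 4.8 kcal/mol and the (methoxycarbonyl)methyl member's at 2.0 kcal/mol at B3LYP-D3(BJ)/def2-SVP; between the two lies a gap of 2.8 kcal/mol, the (methoxycarbonyl)methyl member being the lower.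

The 2-fluorophenyl member's barrier moves by -12.2 kcal/mol from B3LYP/def2-SVP to B3LYP-D3(BJ)/def2-SVP, the (methoxycarbonyl)methyl member's by -11.2 kcal/mol; the (methoxycarbonyl)methyl member's barrier less the 2-fluorophenyl member's makes a gap of -3.8 kcal/mol before the change and of -2.8 kcal/mol after, a move of 1.0 kcal/mol.

For the 522 pairs counted in this class, which 364 reactions make up, a barrier's move has a median size of 9.3 kcal/mol, a gap's move one of 0.6 kcal/mol, and eight of ten gaps move by no more than 1.8 kcal/mol; where the gap is called at B3LYP/def2-SVP, in 317 pairs, the order holds at B3LYP-D3(BJ)/def2-SVP in 227, turns in 8 and is too close to call in 82; this pair is among those counted.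

Where a further pair of the class comes in, carry the gap over from B3LYP/def2-SVP to B3LYP-D3(BJ)/def2-SVP unchanged and allow 1.8 kcal/mol, which covers eight cases of ten; the barriers themselves move at least twice as far: 9.3 kcal/mol in the median against 0.6 kcal/mol; what is counted is what the change of level does to a pair's gap, not the error of either level.

Here the gap moves by 1.0 kcal/mol, which is within the allowance of 1.8 kcal/mol; and the order stands: the lower barrier is the (methoxycarbonyl)methyl member's at B3LYP/def2-SVP and at B3LYP-D3(BJ)/def2-SVP.

How often such an estimate holds was counted on some computed cases of the class; for further cases it may hold less often.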